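`Br[C:4]([CH:3]=[CH2:9])=[CH2:7].C1CC1[CH:1]=[O:5]>>Br[C:4]1=[CH:3][CH2:9][O:5][C@@H:1](C2CC2)[CH2:7]1`

`Br[C:4]([CH:3]=[CH2:9])=[CH2:7].COC(=O)[CH:1]=[O:5]>>COC(=O)[C@H:1]1[CH2:7][C:4](Br)=[CH:3][CH2:9][O:5]1`

One class holds both reactions shown: taken from left to right as drawn, either one is a hetero-Diels-Alder reaction of a diene with a heterodienophile.

Both reactions share one left-hand molecule, the diene `Br[C:4]([CH:3]=[CH2:9])=[CH2:7]`, and one reacting unit in its partner, the aldehyde carbon C1 doubly bonded to O5. In the cyclopropyl member that partner is `C1CC1[CH:1]=[O:5]`; in the methoxycarbonyl member it is `COC(=O)[CH:1]=[O:5]`. Each right-hand side is a single molecule, `Br[C:4]1=[CH:3][CH2:9][O:5][C@@H:1](C2CC2)[CH2:7]1` for the cyclopropyl member and `COC(=O)[C@H:1]1[CH2:7][C:4](Br)=[CH:3][CH2:9][O:5]1` for the methoxycarbonyl member, and each holds a six-membered ring of C1, C7, C4, C3, C9 and O5. Two bonds are new on the right-hand side: C7-C1 forms between one diene end and the aldehyde carbon, and C9-O5 forms between the other diene end and the aldehyde oxygen. No atom leaves either molecule; what is gone are three double bonds. C7-C4, C3-C9 and C1-O5 each drops to a single bond, and C4-C3 rises to a double bond. The one group that is changed is a cyclopropyl ring in the cyclopropyl member and a methoxycarbonyl group in the methoxycarbonyl member. It sits directly on C1, an atom whose bonds change: on the left-hand side C1 is the carbonyl carbon, on the right-hand side a ring carbon between O5 and C7.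

The reaction energies compared come from the single level B3LYP-D3(BJ)/def2-SVP, for the gas phase; reactants and products keep the structures optimised at B3LYP-D3(BJ)/def2-SVP, where their harmonic frequencies are computed as well; lower means more negative or less positive, and a lower member is named only where the two differ by more than 1.0 kcal/mol; both reaction energies are defined alike: the difference between the separate, relaxed molecules of the two sides, with the left-hand side subtracted; in the zero-point-corrected energy each molecule's electronic energy is raised by the zero-point energy of its harmonic vibrations. The reaction energies in electronic energy are -25.5 kcal/mol (the cyclopropyl member) and -33.5 kcal/mol (the methoxycarbonyl member): a difference of 8.0 kcal/mol, and the methoxycarbonyl member lies lower. Taken in the zero-point-corrected energy, the reaction energy is -20.2 kcal/mol in the cyclopropyl member's case and -28.1 kcal/mol in the methoxycarbonyl member's; the two differ by 7.9 kcal/mol, with the methoxycarbonyl member the lower. The difference, the methoxycarbonyl member's reaction energy less the cyclopropyl member's, is itself a reaction energy: that of a formal exchange, the methoxycarbonyl member's reaction run forwards and the cyclopropyl member's run backwards. The shifts from electronic energy to the zero-point-corrected energy are +5.3 kcal/mol (the cyclopropyl member) and +5.4 kcal/mol (the methoxycarbonyl member): the difference goes from -8.0 kcal/mol to -7.9 kcal/mol, a change of 0.1 kcal/mol. In this class, where 479 pairs of 470 reactions are counted, signs aside, the median is 5.2 kcal/mol for a reaction energy's shift and 0.2 kcal/mol for a difference's change, and 0.4 kcal/mol bounds the change in eight pairs out of ten; 337 pairs can be ranked in electronic energy, and in the zero-point-corrected energy the ranking is unchanged in 329, reversed in none and lost, as too close, in 8; this pair was itself counted. If a further pair from the class is to be judged, estimate the difference in the zero-point-corrected energy by the one in electronic energy; eight times out of ten the two lie within 0.4 kcal/mol; of the 337 ranked pairs the ranking survives in 329; one reaction energy alone shifts by 5.2 kcal/mol in the median, at least double the 0.2 kcal/mol of a difference; agreement between the two settings is counted; the accuracy of the harmonic treatment is a separate matter. This pair: a change of 0.1 kcal/mol in the difference, within the 0.4 kcal/mol that covers eight pairs in ten; in electronic energy as in the zero-point-corrected energy, the lower reaction energy belongs to the methoxycarbonyl member.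

How often such an estimate holds was counted on some computed cases of the class; for further cases it may hold less often.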